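`CC[C:5](=[O:6])[CH:2]=[C:9]=[O:1].CO[C:10]#[CH:7]`

On the left, an ethyl group sits on the ketone carbon C5, whose oxygen O6 is one of the reacting atoms, and a methoxy group sits on the alkyne carbon C10: `CC[C:5](=[O:6])[CH:2]=[C:9]=[O:1].CO[C:10]#[CH:7]>>CC[c:5]1[o:6][cH:7][c:10](OC)[c:9](=[O:1])[cH:2]1`. The step drawn here, read from left to right, is a [4+2] cycloaddition of an alpha-oxoketene with an alkyne to a 4H-pyran-4-one. In the ketene, C5 holds the ketone oxygen O6, C2 holds one hydrogen and stands between the ketone carbon and the ketene carbon, and C9 is the ketene carbon, double-bonded to both C2 and O1. The alkyne has its triple bond between C7 and C10, with one hydrogen on C7 and the methoxy oxygen on C10. The product side has one molecule, a six-membered ring of five carbon atoms and one oxygen. Two bonds are new: O6-C7 forms, joining the ketone oxygen to the hydrogen-bearing end of the alkyne, and C9-C10 forms, joining the ketene carbon to the methoxy-bearing end. No atom leaves, and no link between two atoms is gone. O6-C5 drops to a single bond, and C2-C9 drops to a single bond. C5-C2 rises to a double bond. C7-C10, triple in the alkyne, is a double bond in the product. In the product, C9 is the ring ketone carbon, carrying O1. The comparison is of electronic energies in the gas phase; by reaction energy is meant the difference between the separate, relaxed molecules of the two sides; the two levels differ in how the energy is computed, not in the structures: the geometries are those of B3LYP-D3(BJ)/def2-SVP. At B3LYP-D3(BJ)/def2-SVP this step's reaction energy is -66.1 kcal/mol; at ωB97M-V/def2-TZVP it is -60.1 kcal/mol; the shift is +6.0 kcal/mol. Among the 277 steps counted for this class, the shift has a median of +6.0 kcal/mol, eight of ten from +4.5 kcal/mol to +7.2 kcal/mol; this step, one of those counted, lies inside that span. Given a further step of the class, add 6.0 kcal/mol to its reaction energy at B3LYP-D3(BJ)/def2-SVP to estimate the one at ωB97M-V/def2-TZVP, allowing 1.5 kcal/mol, that span's farthest reach from its median; such a margin covers the move from one level to the other and says nothing of the error left at the second. Worked on this step, -66.1 kcal/mol plus 6.0 kcal/mol makes -60.1 kcal/mol: the value at ωB97M-V/def2-TZVP, to the tenth.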